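Groups at the reacting atoms, read straight off the drawing: `CCC(=O)c1ccc[c:3]([N+:9]#[C-:7])c1>>CCC(=O)c1ccc[c:3]([C:7]#[N:9])c1`. As drawn, from left to right, this step is a rearrangement of an isocyanide to a nitrile.

Left side first. The molecule is a benzene ring carrying two groups. One is a propanoyl group: a ketone carbonyl attached straight to the ring, with an ethyl chain as its other substituent. The other is the isocyano group, and this is where the bonds change. C3 is the ring carbon that holds it, and the link from the ring runs through nitrogen: C3 is bonded to N9, and N9 is triple-bonded to the terminal carbon C7. As drawn, N9 carries a formal plus charge and C7 a formal minus charge, so the group is neutral overall. C7 has no other neighbour. C3 has two ring carbons beside it, each bearing a hydrogen, and one of these stands between C3 and the ring carbon holding the ketone. So the two groups are meta to each other. The ketone and its ethyl chain are drawn unchanged on both sides.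

One bond breaks and one forms, both at C3. C3-N9 breaks and C3-C7 forms, in the same step. The carbon-nitrogen triple bond stands in both drawings, between the same two atoms. New in the product: C3 bears C7, and C7 bears the now terminal N9, a cyano group that is neutral at both atoms as drawn.

Counted from the reactant at its lowest located minimum: electronic energies, gas phase, geometries from B3LYP-D3(BJ)/def2-SVP throughout. This step's barrier reads 42.1 kcal/mol at B3LYP-D3(BJ)/def2-SVP and 37.1 kcal/mol at ωB97M-V/def2-TZVP, a move by -5.0 kcal/mol. Of its class 192 steps are computed alike: for them that move has a median of -5.0 kcal/mol, and eight of ten lie between -5.7 kcal/mol and -4.8 kcal/mol: this step lies inside that span. For a next step of this class computed alike: add the class's median to the barrier at B3LYP-D3(BJ)/def2-SVP and allow for 0.7 kcal/mol: so near the sum came to the barrier at ωB97M-V/def2-TZVP in eight of ten or more of these steps. For this step too the sum came within the allowance: 37.1 kcal/mol, 0.0 kcal/mol from its barrier at ωB97M-V/def2-TZVP.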